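In the reactant `[N-:1]=[N+:2]=[N:8][c:9]1cc(-c2ccccc2)cc[n:7]1` an azido group sits on C9 of a pyridine ring, directly next to the ring nitrogen N7, and a phenyl group stands on the ring carbon para to N7. The step as drawn, with its reacting atoms labelled, is `c1ccc(-c2cc[n:7][c:9]([N:8]=[N+:2]=[N-:1])c2)cc1>>c1ccc(-c2cc[n:7]3[n:1][n:2][n:8][c:9]3c2)cc1`. The step drawn here, read from left to right, is an azide-tetrazole ring closure. The azido group is a chain of three nitrogens: N8 is bonded to C9, N2 in the middle carries the formal positive charge, and N1 at the end carries the formal negative charge. In the reactant N7 has two neighbours, C9 and a ring carbon bearing a hydrogen. C9 has three neighbours, namely N7, N8 and a ring carbon bearing a hydrogen, and it bears no hydrogen of its own. One new bond is drawn: N7-N1 forms, joining the end of the chain to the ring nitrogen. This bond closes a five-membered ring of N7, N1, N2, N8 and C9, with four nitrogens and one carbon. The product `c1ccc(-c2cc[n:7]3[n:1][n:2][n:8][c:9]3c2)cc1` is a fused bicycle in which that ring shares N7 and C9 with the six-membered ring. C9-N8 gains double-bond character. As drawn, the product carries no formal charges, and N7 has three ring neighbours. Every barrier here is an electronic energy at B3LYP-D3(BJ)/def2-SVP; the structures are the gas-phase ones throughout, and a solvent model is laid on them in single-point calculations; the zero of every barrier is the reactant at its lowest located minimum. From the gas phase to a conductor-like polarizable continuum model of toluene this step's barrier goes from 20.5 kcal/mol to 19.8 kcal/mol, a shift of -0.7 kcal/mol with the change of medium. Among the steps counted for the class, 414 in all, the barrier shifts by a median of -0.6 kcal/mol, in eight of ten steps by -0.9 kcal/mol to -0.2 kcal/mol; this step, itself counted, lies within that span. With a further step of the class in view, the estimate of the barrier in the conductor-like model of toluene is the value in the gas phase less 0.6 kcal/mol; that estimate has a margin of 0.4 kcal/mol, the farthest that the span runs from its median; the margin takes up the spread of the shift: how near a continuum model comes to a real solvent is another matter; with 0.4 kcal/mol of margin on 0.6 kcal/mol, eight cases of ten share the sign of the shift, while its size runs from -0.9 kcal/mol to -0.2 kcal/mol. With this step's own numbers the rule reads 20.5 kcal/mol less 0.6 kcal/mol, or 19.9 kcal/mol; computed in the conductor-like model of toluene, the barrier is 19.8 kcal/mol; the two lie 0.1 kcal/mol apart, inside the margin; without the 0.6 kcal/mol of the rule the gap is 0.7 kcal/mol.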